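Look first at what sits on the atoms that react. The ring compound `[CH2:2]=[N+:9]1CCC(=O)[N-:8]1` carries a methylene end, C2, on the positively charged N9, and next to N9 stands the negatively charged N8. In the first reaction it meets the terminal alkyne `C#COCC`, and the whole change is drawn as `O=C1CC[N+:9](=[CH2:2])[N-:8]1.CCO[C:7]#[CH:6]>>CCO[C:7]1=[CH:6][CH2:2][N:9]2CCC(=O)[N:8]21`. Two bonds form: C2-C6 to the terminal alkyne carbon, and N8-C7 to the carbon that carries the group. In the second reaction the same ring compound meets `C#CCOC`, drawn as `O=C1CC[N+:9](=[CH2:2])[N-:8]1.COC[C:7]#[CH:6]>>COC[C:7]1=[CH:6][CH2:2][N:9]2CCC(=O)[N:8]21`. In the ethoxy member the oxygen sits directly on C7. In the methoxymethyl member a methylene stands between C7 and the oxygen. That one change sits on C7, an atom that gains a bond.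

The forecaster reasoned that a lone pair on the ethoxy oxygen would feed into the triple bond and raise the electron density on C6. That should make C6 a better partner for the electrophilic C2. C7 should also become the more positive carbon, a polarisation that would suit the nucleophilic N8. A methylene spacer would cut off this donation in the methoxymethyl member and leave only a weak inductive pull. The forecaster concluded that the ethoxy member should have the lower barrier by the amount typical between a heteroatom-conjugated alkyne and a plain alkyl alkyne.

The setting, unless another is named: electronic energy, ωB97M-V/def2-TZVP//B3LYP-D3(BJ)/def2-SVP, the gas phase, with a barrier measured from the separated molecules. As for the order of the two members, the blind forecast that the ethoxy member would have the lower barrier holds: the barrier in electronic energy above the separated molecules at ωB97M-V/def2-TZVP//B3LYP-D3(BJ)/def2-SVP in the gas phase for the methoxymethyl member, 7.5 kcal/mol, is higher than that for the ethoxy member, 5.8 kcal/mol. The blind forecast of 3.0 kcal/mol for the gap by which the ethoxy member would lie below the other, both barriers taken in electronic energy above the separated molecules at ωB97M-V/def2-TZVP//B3LYP-D3(BJ)/def2-SVP in the gas phase, came out 1.3 kcal/mol too large, which counts as a hit. Put from one member to the other, the barrier in electronic energy above the separated molecules at ωB97M-V/def2-TZVP//B3LYP-D3(BJ)/def2-SVP in the gas phase of the ethoxy member lies 1.7 kcal/mol below that of the methoxymethyl member.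

Now the transition states, bond by bond. The group stands on C7. The bond to ask about next is N8-C7. N8-C7 at the transition state of the ethoxy member, 2.58 Å, is longer than that bond at the transition state of the methoxymethyl member, 2.37 Å. With C2-C6 added, the ethoxy member shows 2.12 Å for C2-C6 and 2.58 Å for N8-C7 at the transition state of the ethoxy member, and the methoxymethyl member shows 2.14 Å for C2-C6 and 2.37 Å for N8-C7 at the transition state of the methoxymethyl member. How far the two bonds have come is a matter of bond order, and bond orders are Wiberg bond orders in the IAO basis, at B3LYP-D3(BJ)/def2-SVP. The two members are about the same in the C2-C6 distance and the mean share of their change in bond order that the two forming bonds have made, all at the transition state. How evenly do the two bonds change between them? The synchronicity at the transition state of the ethoxy member, 0.58, is smaller than that at the transition state of the methoxymethyl member, 0.74. Within the ethoxy member, C2-C6 is further along than N8-C7 at the transition state of the ethoxy member. The transition state is early in both members.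

Where does the step end? At `CCOC1=CCN2CCC(=O)N12` for ethoxy and at `COCC1=CCN2CCC(=O)N12` for methoxymethyl. The reaction energy in electronic energy between the separate, relaxed molecules of the two sides at ωB97M-V/def2-TZVP//B3LYP-D3(BJ)/def2-SVP in the gas phase for the methoxymethyl member, -60.5 kcal/mol, is higher than that for the ethoxy member, -65.9 kcal/mol. The barriers can also be read at the method used for the geometries. The barrier in electronic energy above the separated molecules at B3LYP-D3(BJ)/def2-SVP in the gas phase for the methoxymethyl member, 2.7 kcal/mol, is higher than that for the ethoxy member, -0.3 kcal/mol.

Does the N8-C7 distance go along with the barrier in this pair?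

In this pair the lower barrier in electronic energy above the separated molecules at ωB97M-V/def2-TZVP//B3LYP-D3(BJ)/def2-SVP in the gas phase goes with the longer N8-C7 distance at the transition state.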